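The step as drawn is `C[C:5](=[O:3])[C:7](c1ccccn1)=[C:10]=[O:4].C[C:9]#[CH:1]>>C[c:5]1[o:3][cH:1][c:9](C)[c:10](=[O:4])[c:7]1-c1ccccn1`. As drawn, from left to right, this step is a [4+2] cycloaddition of an alpha-oxoketene with an alkyne to a 4H-pyran-4-one.

In `C[C:5](=[O:3])[C:7](=[C:10]=[O:4])c1ccccn1`, three groups meet at C7, which carries no hydrogen. One is an acetyl group: C5 is its carbonyl carbon, O3 its oxygen, and a methyl group sits on C5. The second is a pyridine ring, joined to C7 through the ring carbon next to the ring nitrogen. The third is the ketene unit, in which C7 is double-bonded to C10 and C10 is double-bonded to O4. Read from the acetyl oxygen, the atoms O3, C5, C7 and C10 make a run of four, with a double bond at each end and a single bond, C5-C7, between them. The ends of that run are O3 and C10. In `[CH:1]#[C:9]C`, C1 and C9 are joined by a triple bond. C1 is the end of the alkyne and bears a hydrogen; C9 bears a methyl group.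

Two bonds form. O3-C1 joins the acetyl oxygen to the hydrogen-bearing alkyne carbon, and C10-C9 joins the ketene carbon to the methyl-bearing alkyne carbon. O3-C5 drops to a single bond, and C7-C10 drops to a single bond. C5-C7 rises to a double bond. C1-C9 passes from a triple bond to a double bond. New in the product is a six-membered ring of O3, C1, C9, C10, C7 and C5. In it, C10 bears O4 as a ring carbonyl, C7 bears the pyridine ring, C5 and C9 each bear a methyl group, and C1 bears its hydrogen.

Electronic energies in the gas phase, barriers from the separated molecules; both levels on geometries from B3LYP-D3(BJ)/def2-SVP. This step's barrier reads 21.1 kcal/mol at B3LYP-D3(BJ)/def2-SVP and 28.0 kcal/mol at ωB97M-V/def2-TZVP, a move by +6.9 kcal/mol. Eight of ten of the 127 steps of its class computed alike show a move between +6.1 kcal/mol and +8.2 kcal/mol, with a median of +7.4 kcal/mol: this step lies inside that span. A next step of this class computed alike: its barrier at B3LYP-D3(BJ)/def2-SVP plus the class's median, give or take 1.3 kcal/mol, is what to expect at ωB97M-V/def2-TZVP: it held in eight of ten or more of these steps. On this step itself 21.1 kcal/mol with the median added gives 28.5 kcal/mol, 0.5 kcal/mol from the 28.0 kcal/mol at ωB97M-V/def2-TZVP: within that allowance; without the median added the miss is 6.9 kcal/mol; this step is one of the 127 steps counted.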